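`COC(=O)C[C:6](C)=[CH2:5].C[C:4](=[O:10])[O:2][OH:8]>>COC(=O)C[C@@:6]1(C)[CH2:5][O:8]1.C[C:4]([OH:10])=[O:2]`

`C[C:6](c1c(F)c(F)c(F)c(F)c1F)=[CH2:5].C[C:4](=[O:10])[O:2][OH:8]>>C[C@:6]1(c2c(F)c(F)c(F)c(F)c2F)[CH2:5][O:8]1.C[C:4]([OH:10])=[O:2]`

Read from left to right, both reactions drawn here are of one class: each is an epoxidation of an alkene by a peracid (the Prilezhaev reaction).

The one change between the two structures is the group on C6. The (methoxycarbonyl)methyl member carries a methylene bearing a methyl ester there, and the pentafluorophenyl member carries a benzene ring with five fluorines, joined to C6 through a ring carbon. The alkene is otherwise the same in both: C6 also bears a methyl group and is double-bonded to the terminal methylene carbon C5. The oxidant in both is peracetic acid, in which C4 carries a methyl group, a double bond to O10 and a single bond to O2, while O2 is joined to O8, the hydroxyl oxygen that holds H8.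

In both reactions, C5-O8 and C6-O8 form and O8-O2 breaks. O8-H8 breaks and H8-O10 forms. C5-C6 drops to a single bond, C4-O10 drops to a single bond, and O2-C4 rises to a double bond. The changed group sits on C6 itself, an atom that gains a bond.

The alkene ends up as an epoxide, a three-membered ring of two carbons and one oxygen. The varied group and the methyl group stay on C6 in that ring, with C5 as its methylene. The peracid leaves as acetic acid, with the former H8 on O10 and O2 as the carbonyl oxygen.

For either member a barrier is the height above the separated molecules; each structure is optimised at B3LYP-D3(BJ)/def2-SVP, and the harmonic frequencies are computed on it at the same level; all barriers here come from one level, B3LYP-D3(BJ)/def2-SVP, in the gas phase; gaps of 1.0 kcal/mol or less are left uncalled; the free energies are for 298.15 K, each molecule taken as an ideal gas at 1 atm; the free energy, unlike the electronic energy, counts that two separate molecules give up free motion to reach one saddle point.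

In electronic energy, the (methoxycarbonyl)methyl member has a barrier of 7.8 kcal/mol and the pentafluorophenyl member one of 12.5 kcal/mol; between the two lies a gap of 4.7 kcal/mol, the (methoxycarbonyl)methyl member being the lower.

The barriers in free energy are 20.8 kcal/mol for the (methoxycarbonyl)methyl member and 23.3 kcal/mol for the pentafluorophenyl member, a gap of 2.5 kcal/mol with the (methoxycarbonyl)methyl member as the lower.

Going from electronic energy to free energy, the barrier of the (methoxycarbonyl)methyl member moves by +13.0 kcal/mol, that of the pentafluorophenyl member by +10.8 kcal/mol; with its sign, as the pentafluorophenyl member's barrier less the (methoxycarbonyl)methyl member's, the gap reads +4.7 kcal/mol and then +2.5 kcal/mol: a move of 2.2 kcal/mol.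

For the 551 pairs counted in this class, which 404 reactions make up, a barrier's move has a median size of 10.9 kcal/mol, a gap's move one of 0.3 kcal/mol, and eight of ten gaps move by no more than 0.8 kcal/mol; where the gap is called in electronic energy, in 390 pairs, the order holds in free energy in 361, turns in none and is too close to call in 29; this pair is among those counted.

If a further pair of this class is in question, carry the gap over from electronic energy to free energy unchanged and allow 0.8 kcal/mol, which covers eight cases of ten; a single barrier is another matter: its median move, 10.9 kcal/mol, is at least twice the gap's, 0.3 kcal/mol; these numbers are on the change of the kind of energy alone, not on how true the harmonic treatment is.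

With 2.2 kcal/mol, the move of this pair's gap lies beyond the allowance of 0.8 kcal/mol; the (methoxycarbonyl)methyl member has the lower barrier in electronic energy and in free energy alike: the order holds.

How often such an estimate holds was counted on some computed cases of the class; for further cases it may hold less often.

Outside that comparison, on the same geometries, ωB97M-V/def2-TZVP gives electronic barriers of 21.0 kcal/mol for the (methoxycarbonyl)methyl member and 24.5 kcal/mol for the pentafluorophenyl member, though it may overshoot there.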